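`COC(=O)[C:5](C#N)=[N+:4]=[N-:8].CO[CH:7]=[CH2:2]`

Five atoms make up the ring in which everything happens: C5, N4 and N8 from the diazo compound `COC(=O)[C:5](C#N)=[N+:4]=[N-:8]`, and C2 and C7 from the vinyl ether `CO[CH:7]=[CH2:2]`. C5 carries an ester group and a cyano group, and N8 is the terminal nitrogen. C7 bears the methoxy group, and C2 is the methylene end of the alkene.

What must change is read off the product `COC(=O)[C@@:5]1(C#N)[N:4]=[N:8][CH2:2][C@H:7]1OC`. C5-C7 forms and N8-C2 forms, so the chain of three atoms and the pair of two atoms close into one ring. C7-C2 drops to a single bond, and C5-N4 drops to a single bond. The reaction as a whole is `COC(=O)[C:5](C#N)=[N+:4]=[N-:8].CO[CH:7]=[CH2:2]>>COC(=O)[C@@:5]1(C#N)[N:4]=[N:8][CH2:2][C@H:7]1OC`.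

Several things are open. How long are the two new bonds at the middle of the path, and how long at its end? Where on the path does the transition state lie? Do the bonds change in one go or in separate phases? How high is the barrier?

Some conventions are needed to follow the path. For the energies, energies are given in electronic energy at B3LYP-D3(BJ)/def2-SVP in the gas phase, unless something else is named, and a barrier is counted from the complex of the two partners. For the bonds, charges are IAO charges and bond orders are Wiberg bond orders in the IAO basis.

Take the number of phases as the opening question. The calculation finds that along the path the bonds change in one stage.

Each new bond has its own midpoint, and these can be located one by one. For the carbon-carbon contact, C5-C7 reaches half of its change at 60% of the stretch of the path in which the bonds change. For the nitrogen-carbon contact, N8-C2 reaches half of its change at 46% of that stretch.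

Where is the saddle point? In the computed profile, the transition state comes at 45% of that stretch. As for its character, judged by how far the bond changes have come, the transition state is central.

How high does it stand? The path's own top amounts to a barrier of 24.3 kcal/mol in electronic energy above the complex of the two partners at B3LYP-D3(BJ)/def2-SVP in the gas phase. A single-point energy on the same geometries yields a barrier of 28.4 kcal/mol in electronic energy above the complex of the two partners at ωB97M-V/def2-TZVP//B3LYP-D3(BJ)/def2-SVP in the gas phase.

Now look at the molecule just past that top, at the two gaps that are closing across the ring of five reacting atoms. There, 50% into the stretch of the path in which the bonds change, the electronic energy at B3LYP-D3(BJ)/def2-SVP in the gas phase stands at 24.1 kcal/mol above the complex of the two partners; C5-C7 is 2.27 Å long (bond order 0.34), N8-C2 is 1.94 Å long (0.55).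

What remains is the product end. The things to look at there are the two lengths, set against ordinary single bonds, and the sign of the energy against the starting complex. At the close, 100% into that stretch the energy stands at -1.0 kcal/mol; C5-C7 is 1.72 Å long (bond order 0.82), N8-C2 is 1.49 Å long (0.98).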